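I start with the chain as drawn: `C[C:1](/[CH:6]=[CH:9]\[CH:8]=[C:2](\[N+](=O)[O-])[CH:11]=[CH2:5])=[CH2:10]>>C/[C:1]1=[CH:6]/[CH:9]=[CH:8]\[C:2]([N+](=O)[O-])=[CH:11]/[CH2:5][CH2:10]1`. C10 is a methylene end, and its neighbour C1 carries a methyl group. C5 is the other methylene end. Its neighbour C11 is bonded to C2, and C2 carries the nitro group. I commit to the bond changes. C5-C10 forms. C1-C10, C6-C9, C2-C8 and C5-C11 drop to single bonds. C6-C1, C8-C9 and C2-C11 rise to double bonds. The product holds a ring of eight carbon atoms.

As drawn, from left to right, this step is an 8 pi electrocyclic ring closure of an octatetraene. The barrier is counted from the lowest conformer of the tetraene; the reactant end of the computed path is a coiled form of the chain that lies above that conformer, so a height counted from that end is smaller and is not the barrier of the reaction.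

Now my questions. How high is the saddle point? From which minimum do I count? Does the height move when I keep the geometries and change the level? Does it move when I change the medium? The drawing gives me no height, so I turn to the calculation.

I fix the convention now. The level is ωB97M-V/def2-TZVP//B3LYP-D3(BJ)/def2-SVP in the gas phase, the energies are given in electronic energy and a barrier is counted from the reactant at its lowest located minimum, unless something else is named. On that footing, the calculation gives a barrier of 10.4 kcal/mol above the reactant at its lowest located minimum, in electronic energy at ωB97M-V/def2-TZVP//B3LYP-D3(BJ)/def2-SVP in the gas phase.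

Next I take the other starting point, the minimum at the reactant end of the path. The same saddle point carries a barrier of 4.6 kcal/mol above the minimum at the reactant end of the path, in electronic energy at ωB97M-V/def2-TZVP//B3LYP-D3(BJ)/def2-SVP in the gas phase.

Now the level. I hold the geometries and swap the method. The barrier in electronic energy above the reactant at its lowest located minimum in the gas phase, always with the saddle point and the minima on both sides as optimised at B3LYP-D3(BJ)/def2-SVP, comes to 7.8 kcal/mol at B3LYP-D3(BJ)/def2-SVP, 7.3 kcal/mol at PBE0-D3(BJ)/def2-TZVP, 9.3 kcal/mol at ωB97X-D/6-311+G(d,p), 9.9 kcal/mol at ωB97X-D/def2-TZVP and 10.4 kcal/mol at ωB97M-V/def2-TZVP.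

I set each of these against the geometry's own level, one at a time. Going from B3LYP-D3(BJ)/def2-SVP to PBE0-D3(BJ)/def2-TZVP//B3LYP-D3(BJ)/def2-SVP, in electronic energy in the gas phase, moves the barrier, counted from the reactant at its lowest located minimum, by 0.5 kcal/mol: the two values count as about the same. The next comparison is this one: going from B3LYP-D3(BJ)/def2-SVP to ωB97X-D/6-311+G(d,p)//B3LYP-D3(BJ)/def2-SVP, in electronic energy in the gas phase, raises the barrier, counted from the reactant at its lowest located minimum, by 1.5 kcal/mol. I take the last comparison with the same reference: going from B3LYP-D3(BJ)/def2-SVP to ωB97X-D/def2-TZVP//B3LYP-D3(BJ)/def2-SVP, in electronic energy in the gas phase, raises the barrier, counted from the reactant at its lowest located minimum, by 2.1 kcal/mol.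

The medium comes last. I begin with acetonitrile and its two continuum models. At B3LYP-D3(BJ)/def2-SVP, in electronic energy, a conductor-like polarizable continuum model of acetonitrile in place of the gas phase moves the barrier, counted from the reactant at its lowest located minimum, by 0.3 kcal/mol: the two values count as about the same. At B3LYP-D3(BJ)/def2-SVP, in electronic energy, the SMD (solvation model based on density) continuum model of acetonitrile in place of the gas phase moves the barrier, counted from the reactant at its lowest located minimum, by 0.0 kcal/mol: the two values count as about the same.

Toluene is next, with the same two kinds of model. At B3LYP-D3(BJ)/def2-SVP, in electronic energy, a conductor-like polarizable continuum model of toluene in place of the gas phase moves the barrier, counted from the reactant at its lowest located minimum, by 0.2 kcal/mol: the two values count as about the same. At B3LYP-D3(BJ)/def2-SVP, in electronic energy, the SMD (solvation model based on density) continuum model of toluene in place of the gas phase moves the barrier, counted from the reactant at its lowest located minimum, by 0.2 kcal/mol: the two values count as about the same.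

One question remains: where does the step lead? It ends at the ring `C/C1=C/C=C\C([N+](=O)[O-])=C/CC1`. The step has a -24.1 kcal/mol reaction energy between the minima at the two ends of the path, in electronic energy at B3LYP-D3(BJ)/def2-SVP in the gas phase. It also has a -27.8 kcal/mol reaction energy between the minima at the two ends of the path, in electronic energy at ωB97M-V/def2-TZVP//B3LYP-D3(BJ)/def2-SVP in the gas phase.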